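Here is today's step, so look at it with me: `CC(C)[N:7]=[N+:2]=[N-:5].c1cc([C:6]#[CH:4])co1>>CC(C)[n:7]1[n:2][n:5][c:6](-c2ccoc2)[cH:4]1`.

What comes to mind first when you see these two structures? The forecaster thought that both new bonds would form in a single step, with no intermediate on the way.

The step drawn here, read from left to right, is a 1,3-dipolar cycloaddition of an azide to an alkyne. Partner A is `CC(C)[N:7]=[N+:2]=[N-:5]`, which bears N2, N5 and N7, and partner B is `[CH:4]#[C:6]c1ccoc1`, which bears C4 and C6.

Now read the drawing atom by atom. N7 carries the isopropyl group, and C6 carries the furan ring. C4 is the alkyne end with its hydrogen. N5 is the terminal nitrogen of the azide chain, and N2 stands in the middle. Two bonds form, N7-C4 and N5-C6. The drawn product holds a ring of five atoms, three of them nitrogens side by side, with the isopropyl group on one nitrogen and the furan ring on a carbon.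

Which of the two new bonds should be the shorter at the saddle point? The forecaster reasoned that the contact between N7 and the bare carbon C4 would be the easier one. It expected N7-C4 to be the shorter, more advanced bond, with N5-C6 trailing somewhat. It guessed a length for each, and both lengths should sit well above those of the finished ring.

How high should the climb be? The forecaster reasoned that an alkyl azide would be an unactivated dipole. It thought that the furan ring on the alkyne would do little to bring the barrier down. It guessed a figure for the barrier above the complex of the two partners from these two thoughts.

And the transition state, what should it look like? The forecaster pictured long forming bonds in a step roughly midway along the path. It concluded that the transition state would be central.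

Now to the calculation. Take the bond between N7 and C4: the optimised structure has N7-C4 measuring 2.14 Å at the transition state. The forecast of 2.15 Å for N7-C4 turned out 0.01 Å too long, which counts as a hit.

What about the other new bond? The saddle point has N5-C6 measuring 2.26 Å. The forecast of 2.28 Å for N5-C6 turned out 0.02 Å too long, which counts as a hit.

Side by side, N5-C6 at the transition state, 2.26 Å, is longer than N7-C4, 2.14 Å. For comparison, the finished ring has N7-C4 measuring 1.36 Å at the product end of the path and N5-C6 measuring 1.37 Å.

By bond order is meant the Wiberg bond order in the IAO basis, at B3LYP-D3(BJ)/def2-SVP. At the saddle point you find a bond order of 0.30 for N7-C4 at the transition state and a bond order of 0.27 for N5-C6. The azide chain and the alkyne carry a bond order of 1.46 for N7-N2, a bond order of 2.13 for N2-N5 and a bond order of 2.47 for C4-C6. Now set each forming bond against its whole change: N7-C4 has made 23% of its change in bond order, and N5-C6 has made 20% of its change in bond order. On average the two forming bonds stand at 22% of their change in bond order. The blind forecast that the transition state would be central does not hold: this is an early transition state.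

What does the motion through the saddle point look like? It comes with a single imaginary frequency of 412i cm-1. N7-C4 makes up 42% of the stretching of the two forming bonds in the imaginary mode, and N5-C6 makes up 58% of the stretching of the two forming bonds in the imaginary mode. And along the whole path? The path runs in one stage, and along the path N7-C4 and N5-C6 change together.

Now the energies. What follows is electronic energy at ωB97M-V/def2-TZVP on geometries from B3LYP-D3(BJ)/def2-SVP in the gas phase, with each barrier counted from the complex of the two partners, wherever nothing else is named. Start with the whole step, which comes to a reaction energy of -71.4 kcal/mol at ωB97M-V/def2-TZVP//B3LYP-D3(BJ)/def2-SVP in the gas phase, in electronic energy, between the minima at the two ends of the path.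

Which orbital pair sits closer? The gap from the HOMO of partner B to the LUMO of partner A at B3LYP-D3(BJ)/def2-SVP, 5.7 eV, is smaller than the gap from the HOMO of partner A to the LUMO of partner B at B3LYP-D3(BJ)/def2-SVP, 6.4 eV.

What does bending the partners cost? The electronic distortion energy of partner A at B3LYP-D3(BJ)/def2-SVP in the gas phase, 17.4 kcal/mol, is larger than that of partner B, 8.9 kcal/mol. The 17.4 kcal/mol of electronic energy to distort partner A, the 8.9 kcal/mol of electronic energy to distort partner B and the electronic interaction energy of -12.7 kcal/mol between them add up to the barrier of 13.6 kcal/mol in electronic energy above the separated molecules at B3LYP-D3(BJ)/def2-SVP in the gas phase.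

And the number for the climb itself? The calculation gives a 22.9 kcal/mol barrier at ωB97M-V/def2-TZVP//B3LYP-D3(BJ)/def2-SVP in the gas phase, in electronic energy, above the complex of the two partners. The blind forecast of 25.0 kcal/mol for the barrier in electronic energy above the complex of the two partners at ωB97M-V/def2-TZVP//B3LYP-D3(BJ)/def2-SVP in the gas phase turned out 2.1 kcal/mol too high.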